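The forecaster thought first of the lactone bridge across the ring. The step as drawn is `COC(=O)[C@@]1(Br)C[C@@H:6]2[C:7](=O)[O:9][C@H:5]1[CH:4]=[CH:1]2>>O=[C:7]=[O:9].COC(=O)[C@@]1(Br)C[CH:6]=[CH:1][CH:4]=[CH:5]1`. As drawn, from left to right, this step is a retro-Diels-Alder loss of carbon dioxide from the bicyclic adduct of a 2-pyrone and an alkene.

What do the structures show? The reactant holds a six-membered carbon ring. Its members are C5, C4, C1, C6, a methylene carbon and a quaternary carbon. That quaternary carbon carries the bromine and the methyl ester group, and it stands next to C5. C1 and C4 share the one double bond of the ring. The carbonyl carbon C7 and the ring oxygen O9 bridge C6 and C5.

Which bonds have to change? C6-C7 and C5-O9 break, and the bridge leaves as carbon dioxide. In the ring, C1-C4 drops to a single bond, while C6-C1 and C4-C5 rise to double bonds. O9-C7 gains double-bond character on the way to the small molecule.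

How should these changes be shared out? The forecaster pictured one event, with the electrons of the two breaking bonds flowing into the pi system. It inferred that no intermediate would be needed, and that the two bonds would stretch in the same event, though unequally. The forecaster argued that the ester-type bond C5-O9 should lead the fragmentation. It reasoned that developing carbonyl conjugation at C7 would ease the stretch, and that O9 could carry partial negative charge. It expected C5-O9 to be the shorter of the two at the saddle point. The stiffer C6-C7 was thought to lag and to be the longer of the two there.

Where should the saddle point sit between the two ends? The forecaster reasoned that the gain of conjugation in the diene would provide a driving force. It concluded that the transition state should be central.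

How high should it lie? The forecaster reasoned that decarboxylations of such bicyclic lactones would call for sustained heating. It expected a range-separated hybrid functional to place a concerted pericyclic barrier slightly above cheaper methods.

What length does the carbon-oxygen bond reach? The calculation starts from C5-O9 at 1.44 Å at the reactant end of the path. The optimised saddle structure then has C5-O9 at 2.15 Å at the transition state. The forecast of 2.10 Å for C5-O9 was 0.05 Å too short, which counts as a hit.

And the carbon-carbon bond? The path begins with C6-C7 at 1.53 Å at the reactant end of the path. The optimised saddle structure shows C6-C7 at 1.81 Å at the transition state, and the forecast of 2.28 Å for C6-C7 was 0.47 Å too long. The guess that C5-O9 would be the shorter of the two and C6-C7 the longer does not hold.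

Lengths are one measure of a bond and bond orders another, and by bond order is meant the Wiberg bond order in the IAO basis, by charge the IAO charge, at B3LYP-D3(BJ)/def2-SVP. The two breaking bonds stand at C6-C7 with a bond order of 0.57 at the transition state and C5-O9 with a bond order of 0.29. Within the ring, the structure has C6-C1 with a bond order of 1.28, C4-C5 with a bond order of 1.42 and C1-C4 with a bond order of 1.44. The departing unit has O9-C7 with a bond order of 1.51.

How far has each breaking bond come from where it started? C6-C7 has made 39% of its change in bond order, and C5-O9 has made 69% of its change in bond order. C5-O9 is further along than C6-C7 at the transition state.

What kind of transition state is this, then? The two breaking bonds have made 54% of their change in bond order on average at the transition state, and the blind forecast that the transition state would be central holds: this is a central transition state.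

The course of the path is the next question. The path runs in one stage, and along the path C5-O9 changes before C6-C7.

Now the energies. Unless the sentence names something else, read every energy as electronic energy at ωB97X-D/def2-TZVP on geometries from B3LYP-D3(BJ)/def2-SVP in the gas phase and every barrier as measured from the reactant at its lowest located minimum. The step as a whole comes with a reaction energy of -9.2 kcal/mol between the separate, relaxed molecules of the two sides, in electronic energy at ωB97X-D/def2-TZVP//B3LYP-D3(BJ)/def2-SVP in the gas phase.

What does a surrounding medium do to the climb? At B3LYP-D3(BJ)/def2-SVP, in electronic energy, a conductor-like polarizable continuum model of acetonitrile in place of the gas phase lowers the barrier, counted from the reactant at its lowest located minimum, by 1.5 kcal/mol. At B3LYP-D3(BJ)/def2-SVP, in electronic energy, a conductor-like polarizable continuum model of toluene in place of the gas phase moves the barrier, counted from the reactant at its lowest located minimum, by 0.7 kcal/mol: the two values count as about the same.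

How high is the transition state across the functionals? In the calculation, keeping the structures of the saddle point and of the minima on both sides as B3LYP-D3(BJ)/def2-SVP gave them, the barrier in electronic energy above the reactant at its lowest located minimum in the gas phase is 34.5 kcal/mol at B3LYP-D3(BJ)/def2-SVP, 42.2 kcal/mol at M06-2X/def2-TZVP, 41.8 kcal/mol at ωB97M-V/def2-TZVP, 42.0 kcal/mol at ωB97X-D/def2-SVP and 39.8 kcal/mol at ωB97X-D/def2-TZVP. The blind forecast of 32.0 kcal/mol for the barrier in electronic energy above the reactant at its lowest located minimum at ωB97X-D/def2-TZVP//B3LYP-D3(BJ)/def2-SVP in the gas phase was 7.8 kcal/mol too low.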